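Which bonds change in this step, and what barrier does it have? Let us read the drawing patiently, atom by atom: `CC(C)(C)[N+:5](=[CH2:7])[O-:1].O=C[CH:4]=[CH2:9]>>CC(C)(C)[N:5]1[CH2:7][C@H:4](C=O)[CH2:9][O:1]1`.

The step drawn here, read from left to right, is a 1,3-dipolar cycloaddition of a nitrone to an alkene.

On the nitrone, a tert-butyl group sits on N5, which carries the formal positive charge. N5 holds O1, with the formal negative charge, by a single bond, and C7, a methylene carbon, by a double bond. On the alkene, a formyl group sits on C4, which also bears one hydrogen, and C9 is a methylene end joined to C4 by the double bond.

Two new bonds form: C7-C4, joining the methylene carbon of the nitrone to the carbon with the formyl group, and O1-C9, joining the oxygen to the methylene end of the alkene. C7-N5 drops to a single bond, C4-C9 drops to a single bond, and the formal charges on N5 and O1 are gone in the product. N5, C7, C4, C9 and O1 make up a ring of five atoms there, and C4 is a stereocentre as drawn. The transition state is endo, with the formyl group s-cis to the reacting C4-C9 double bond.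

Barriers are told in electronic energy, at B3LYP-D3(BJ)/def2-SVP; each barrier stands above the separated molecules; nothing was optimised in a solvent model: the gas-phase geometries are kept, and the energy in such a model is computed on them as they are.

For this step a barrier of 4.0 kcal/mol in a conductor-like polarizable continuum model of acetonitrile stands beside one of 3.1 kcal/mol in the SMD (solvation model based on density) continuum model of acetonitrile, a shift of -0.9 kcal/mol with the change of model.

Across the 513 steps counted in this class, the median shift of the barrier is -0.6 kcal/mol; eight of ten lie between -1.0 kcal/mol and -0.1 kcal/mol; this step is one of the counted; it lies within that span.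

Where a further step of this class comes in, take 0.6 kcal/mol off the value in the conductor-like model of acetonitrile, and the result estimates that step's barrier in the SMD model of acetonitrile; the margin that goes with the estimate is 0.5 kcal/mol, the span's greatest distance from the median; such a margin leaves each model's own error aside; more than half of the median shift is margin here (0.5 kcal/mol of 0.6 kcal/mol): the direction carries to a further step, the size much less so.

Taking this step as the case, 4.0 kcal/mol less 0.6 kcal/mol is 3.4 kcal/mol, beside 3.1 kcal/mol computed in the SMD model of acetonitrile, so that 0.3 kcal/mol lies between the two, inside the margin; without the 0.6 kcal/mol of the rule the gap is 0.9 kcal/mol.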